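A: The drawing: `[Ni:5](<-[P:2](C(C)(C)C)(C(C)(C)C)C(C)(C)C)([CH2:1][CH2:4]c1sc(cc1)C1=CC=C([C@@H](c2ccccc2)C1)C=O)[Cl:6]>>[NiH:5]<-1(<-[CH:4](c2ccc(C3=CC=C([C@H](C3)c3ccccc3)C=O)s2)=[CH2:1]1)(<-[P:2](C(C)(C)C)(C(C)(C)C)C(C)(C)C)[Cl:6]`. Start at the aldehyde, which sits on a cyclohexadiene ring, and the neighbouring ring carbon carries a phenyl group.

B: That ring is bonded to a thiophene, and the thiophene's other carbon beside sulfur carries C4. C4 holds H4 and is bonded to C1, and C1 sits on Ni5.

A: What happens here is a beta-hydride elimination at nickel.

B: At the start Ni5 bears tri-tert-butylphosphine and chloride. As the drawing has it, Ni5-H4 forms while C4-H4 breaks; C4 joins Ni5 as part of the bound alkene. An arrow shows a ligand atom that lends electrons to the metal, and neighbouring carbons with arrows are held side-on as one unit.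

A: The source of both energies and geometries is the neural network potential OrbMol v2.

B: At the start H4 and C4 are held by Ni5 in an agostic contact that is not drawn.

A: The forecaster had the drawing, the kind of step, the method and a note on the starting form, and no number. The forecaster read the start as already well along the path, with the C4-H4 bond filling the remaining site on a metal kept low-coordinate by the large phosphine. That contact had, in its view, already paid for the rotation and for bringing the hydrogen to the metal, leaving only a short slide of H4 onto Ni5 as C1 and C4 became a side-on alkene. It allowed for some crowding as H4 arrived, but counted on the strongly donating phosphine to help the metal accept a hydride. It judged that the thienyl group on C4 would stabilise the developing alkene and help C4 bear partial positive charge, while the distant aldehyde tail mattered only weakly. Recalling that nickel-hydrogen bonds are short and that first-row agostic transfers tend to have small barriers, it settled on a low barrier and a late saddle point.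

B: What did the calculation find for the arriving hydrogen?

A: In the starting form Ni5-H4 is 1.61 Å, at the top of the barrier 1.43 Å, in the final form 1.42 Å. For Ni5-H4 in the transition state the forecast came to 1.50 Å, 0.07 Å too long.

B: What about the bond it leaves?

A: In the starting form C4-H4 reads 1.22 Å. The saddle-point length of C4-H4 is left out, as the method fixes it less well.

B: Now the carbon frame. Ni5-C4 is 2.11 Å in the starting form. In the starting form Ni5-C1 is 1.89 Å, at the top of the barrier 2.01 Å. C1-C4 runs from 1.47 Å through 1.40 Å at the top of the barrier to 1.36 Å.

A: And the other ligands. At the top of the barrier Ni5-P2 is 2.25 Å; it is 2.33 Å in the starting form and 2.19 Å in the final form. Ni5-Cl6 is 2.18 Å in the starting form, 2.23 Å at the top of the barrier and 2.25 Å in the final form. At the start C1 stands across Ni5 from P2, at the end the former H4 from Cl6; forms with the ligands rearranged were left out.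

B: The complex was taken as a singlet throughout. OrbMol v2 imitates ωB97M-V/def2-TZVPD, and a small network taught at this level on similar steps corrected its electronic energies.

A: Zero-point energy is not part of the electronic energies, while a hydrogen moves in this step.

B: Gas-phase electronic energy is meant, counted from the starting minimum.

A: The slide of H4 takes a climb of 2.7 kcal/mol to the saddle point.

B: The barrier is that of one starting conformer.

A: Counted from the start, the final form is 1.0 kcal/mol higher. On the barrier the forecaster offered 4.5 kcal/mol, which is 1.8 kcal/mol too high. In one direction, forward or back, the barrier is near the method's error.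

B: The earlier and later steps of the cycle were not computed.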